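The question is which bonds have to be made and broken in `C[C@@:2]1(c2cccnc2)[CH2:9][C:7](=O)[O:5]1>>C[C:2](c1cccnc1)=[CH2:9].O=[C:7]=[O:5]`, and what barrier the step carries. As drawn, from left to right, this step is a loss of carbon dioxide from a beta-lactone ([2+2] cycloreversion to an alkene).

Two bonds break, C9-C7 and C2-O5. Two others stay in place and change their order: C9-C2 rises to a double bond, and O5-C7 rises to a double bond. All four belong to one ring of the reactant `C[C@@:2]1(c2cccnc2)[CH2:9][C:7](=O)[O:5]1`, a four-membered lactone ring: C2 is joined to O5 and C9, C9 to C7, and C7 to O5. Beyond this ring, C2 bears a methyl group and a pyridine ring, attached through a ring carbon that is separated from the ring nitrogen by one further carbon. With four different groups on it, C2 is a quaternary stereocentre. C9 is a methylene carbon with two hydrogens and no other substituent. C7 is the carbonyl carbon of the lactone, and its carbonyl oxygen carries no label and stays on C7. The methyl group and the pyridine ring keep all their bonds.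

The step gives two molecules. In `[CH2:9]=[C:2](C)c1cccnc1` the new double bond C9-C2 leaves C9 as a terminal methylene end and C2 as an alkene carbon bearing the methyl group and the pyridine ring, with its stereocentre gone. In `O=[C:7]=[O:5]` C7 bears two doubly bonded oxygens, and O5 is one of them.

Counted from the reactant at its lowest located minimum: electronic energies, gas phase, geometries from B3LYP-D3(BJ)/def2-SVP throughout. Between M06-2X/def2-TZVP and ωB97M-V/def2-TZVP this step's barrier moves by 0.0 kcal/mol: from 37.6 kcal/mol to 37.6 kcal/mol. Its class, 167 steps computed alike, has a median of -0.6 kcal/mol for that change, with eight of ten from -1.2 kcal/mol to 0.0 kcal/mol: this step lies at the upper edge of that span. For a next step of this class computed alike: add the class's median to the barrier at M06-2X/def2-TZVP and allow for 0.6 kcal/mol: in eight of ten or more of these steps the sum lay that near the barrier at ωB97M-V/def2-TZVP. On this step itself 37.6 kcal/mol with the median added gives 37.0 kcal/mol, 0.6 kcal/mol from the 37.6 kcal/mol at ωB97M-V/def2-TZVP: within that allowance; with nothing added the two barriers lie 0.0 kcal/mol apart; this step is itself among the 167 steps counted.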